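`[N-:6]=[N+:2]=[O:7].C[C:5](C)=[CH:3]Oc1ccccc1>>C[C:5]1(C)[O:7][N:2]=[N:6][C@@H:3]1Oc1ccccc1`

`[N-:6]=[N+:2]=[O:7].CCOC(=O)[CH:3]=[C:5](C)C>>CCOC(=O)[C@H:3]1[N:6]=[N:2][O:7][C:5]1(C)C`

As drawn, from left to right, either reaction is a 1,3-dipolar cycloaddition of nitrous oxide to an alkene.

The single change between the two structures is the group on C3: a phenoxy group in the phenoxy member, an ethoxycarbonyl group in the ethoxycarbonyl member. The phenoxy group is joined to C3 through its oxygen atom, which also bears a phenyl ring. The ethoxycarbonyl group is joined to C3 through its carbonyl carbon, which also bears a doubly bonded oxygen and an ethoxy oxygen. Nitrous oxide is the same molecule in both reactions: a chain of N6, N2 and O7, with a formal negative charge on N6 and a formal positive charge on N2. In each alkene, C3 is doubly bonded to C5; C5 bears two methyl groups, and C3 bears one hydrogen and the changed group. Two bonds form in both reactions, O7-C5 and N6-C3, and no bond is drawn as breaking. C5-C3 drops to a single bond, and O7-N2 drops to a single bond. The changed group therefore stands directly on a reacting atom, C3, an end of the new N6-C3 bond. Each product is a neutral ring of five atoms, running C3, C5, O7, N2, N6, with a double bond between N2 and N6. C3 is a stereocentre in both products, drawn as one configuration.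

Both levels are asked on one set of geometries, optimised at B3LYP-D3(BJ)/def2-SVP; the zero of both barriers is the separated molecules; a gap is called only where it is larger than 1.0 kcal/mol; all barriers here are electronic energies in the gas phase.

The barriers at M06-2X/def2-TZVP are 33.3 kcal/mol for the phenoxy member and 31.6 kcal/mol for the ethoxycarbonyl member, a gap of 1.7 kcal/mol with the ethoxycarbonyl member as the lower.

The phenoxy member's barrier stands at 30.3 kcal/mol and the ethoxycarbonyl member's at 28.4 kcal/mol at ωB97M-V/def2-TZVP; the gap is 1.9 kcal/mol, and the lower barrier is the ethoxycarbonyl member's.

The phenoxy member's barrier moves by -3.0 kcal/mol from M06-2X/def2-TZVP to ωB97M-V/def2-TZVP, the ethoxycarbonyl member's by -3.2 kcal/mol; the gap between the two, counted as the ethoxycarbonyl member's barrier less the phenoxy member's, changes from -1.7 kcal/mol to -1.9 kcal/mol, by 0.2 kcal/mol.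

Over 107 counted pairs, made of 124 reactions of this class, the median size of a barrier's move is 3.0 kcal/mol, that of a gap's move 0.2 kcal/mol; 0.3 kcal/mol or less holds for eight of ten gaps; 56 of the pairs have a gap that is called at M06-2X/def2-TZVP: at ωB97M-V/def2-TZVP the order is kept in 52 of these, turned round in none and too close to call in 4; this pair is one of those counted.

As for a further pair of this class, the gap at ωB97M-V/def2-TZVP is usually found within 0.3 kcal/mol of the gap at M06-2X/def2-TZVP; the barriers themselves move at least twice as far: 3.0 kcal/mol in the median against 0.2 kcal/mol; what is counted is how the change of level carries through a pair, not the error of either level.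

With 0.2 kcal/mol, the move of this pair's gap lies within the 0.3 kcal/mol that eight of ten keep; the order of the two holds, with the ethoxycarbonyl member the lower at M06-2X/def2-TZVP as at ωB97M-V/def2-TZVP.

How often such an estimate holds was counted on some computed cases of the class; for further cases it may hold less often.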